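Notes to self. Start with the drawing: `CC(C)(C)Oc1ccc[c:8]([N:3]=[N+:5]=[N-:2])[n:4]1>>CC(C)(C)Oc1ccc[c:8]2[n:3][n:5][n:2][n:4]12`. The six-membered ring is a pyridine. Its ring nitrogen N4 sits between two carbons: C8, which carries the azide chain, and a second carbon, which carries a tert-butoxy group through its oxygen. In the chain, N3 is bonded to C8, N5 is the central nitrogen and N2 is the terminal one. The new bond is N4-N2. The product has a five-membered ring fused to the six-membered one.

The step drawn here, read from left to right, is an azide-tetrazole ring closure.

The forecaster pictured N4 using its lone pair to attack N2. It reasoned that the main cost would be bending the chain at N5 and bringing N2 close to N4 against the repulsion of their lone pairs. The forecaster thought that donation from the oxygen into the ring should help N4 and trim the barrier a little. The forecaster expected the closed bicycle to be favoured over the open azide, but the neighbouring alkoxy group should erode that preference. The closure should stay mildly downhill.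

Now the energies: unless something else is named, an energy here is an electronic energy at ωB97M-V/def2-TZVP on geometries from B3LYP-D3(BJ)/def2-SVP in the gas phase and a barrier is counted from the reactant at its lowest located minimum. The saddle point of the closure lies at a barrier of 24.5 kcal/mol at ωB97M-V/def2-TZVP//B3LYP-D3(BJ)/def2-SVP in the gas phase, in electronic energy, above the reactant at its lowest located minimum. The blind forecast of 24.0 kcal/mol for the barrier in electronic energy above the reactant at its lowest located minimum at ωB97M-V/def2-TZVP//B3LYP-D3(BJ)/def2-SVP in the gas phase proved 0.5 kcal/mol too low, which counts as a hit.

Next kind of energy: zero-point energy brings a barrier of 24.0 kcal/mol at ωB97M-V/def2-TZVP//B3LYP-D3(BJ)/def2-SVP in the gas phase, in electronic energy with zero-point energy, above the reactant at its lowest located minimum. The barrier, counted from the reactant at its lowest located minimum, moves by 0.5 kcal/mol when electronic energy with zero-point energy takes the place of electronic energy at B3LYP-D3(BJ)/def2-SVP in the gas phase: the two values count as about the same.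

The enthalpy of activation is the enthalpy difference between the saddle point and the reactant, so electronic energy plus zero-point and thermal terms at both ends. For this closure the calculation has a barrier of 23.4 kcal/mol at ωB97M-V/def2-TZVP//B3LYP-D3(BJ)/def2-SVP in the gas phase, in enthalpy, above the reactant at its lowest located minimum. The barrier, counted from the reactant at its lowest located minimum, falls by 1.1 kcal/mol when enthalpy takes the place of electronic energy at B3LYP-D3(BJ)/def2-SVP in the gas phase.

On to free energy, where the harmonic treatment brings a barrier of 24.6 kcal/mol at ωB97M-V/def2-TZVP//B3LYP-D3(BJ)/def2-SVP in the gas phase, in free energy (harmonic, 1 atm), above the reactant at its lowest located minimum. Changing the standard state gives a barrier of 24.6 kcal/mol at ωB97M-V/def2-TZVP//B3LYP-D3(BJ)/def2-SVP in the gas phase, in free energy (harmonic, 1 M), above the reactant at its lowest located minimum. Treating the low modes after Grimme gives a barrier of 24.5 kcal/mol at ωB97M-V/def2-TZVP//B3LYP-D3(BJ)/def2-SVP in the gas phase, in free energy (low modes after Grimme, 1 atm), above the reactant at its lowest located minimum. With both changes in place the step stands at a barrier of 24.5 kcal/mol at ωB97M-V/def2-TZVP//B3LYP-D3(BJ)/def2-SVP in the gas phase, in free energy (low modes after Grimme, 1 M), above the reactant at its lowest located minimum.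

Where does the count start? One molecule reacts here. The closure also has a barrier of 24.5 kcal/mol at ωB97M-V/def2-TZVP//B3LYP-D3(BJ)/def2-SVP in the gas phase, in electronic energy, above the minimum at the reactant end of the path.

Last, where the step leads. The path ends with a reaction energy of 2.8 kcal/mol at ωB97M-V/def2-TZVP//B3LYP-D3(BJ)/def2-SVP in the gas phase, in electronic energy, between the minima at the two ends of the path. A further count gives a reaction energy of 2.8 kcal/mol at ωB97M-V/def2-TZVP//B3LYP-D3(BJ)/def2-SVP in the gas phase, in electronic energy, between the reactant and the product, each at its lowest located minimum. The geometry method has a reaction energy of 8.5 kcal/mol at B3LYP-D3(BJ)/def2-SVP in the gas phase, in electronic energy, between the minima at the two ends of the path. The blind forecast of -4.0 kcal/mol for the reaction energy in electronic energy between the reactant and the product, each at its lowest located minimum at ωB97M-V/def2-TZVP//B3LYP-D3(BJ)/def2-SVP in the gas phase proved 6.8 kcal/mol too low.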